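`C[C@@:1]1(c2ccc(Br)cc2)[CH:7]=[CH:6][CH2:2][S:3]1(=O)=O`

A methyl group and a para-bromophenyl group sit on C1, and C1 is bonded directly to a sulfonyl sulfur, S3, in the reaction as drawn: `C[C@@:1]1(c2ccc(Br)cc2)[CH:7]=[CH:6][CH2:2][S:3]1(=O)=O>>C/[C:1](c1ccc(Br)cc1)=[CH:7]/[CH:6]=[CH2:2].O=[S:3]=O`.

As drawn, from left to right, this step is a cheletropic loss of sulfur dioxide from a 3-sulfolene to a diene.

What does the reactant hold around these atoms? The reactant `C[C@@:1]1(c2ccc(Br)cc2)[CH:7]=[CH:6][CH2:2][S:3]1(=O)=O` has one ring of five atoms, running S3, C1, C7, C6, C2 and back to S3. S3 bears two oxo oxygens beside its two ring carbons. C1 bears four different partners: the methyl group, the aryl ring, S3 and C7. It is a stereocentre, drawn with a defined configuration. The aryl ring carries its bromine para to the link with C1. C7 and C6 bear one hydrogen each and share the double bond of the ring, and C2 is a methylene group lying between C6 and S3.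

Which bonds change? C1-S3 breaks and C2-S3 breaks, and S3 leaves with its two oxygens as sulfur dioxide, `O=S=O`. The four carbons C1, C7, C6 and C2 stay linked in a chain. Within that chain, C1-C7 rises to a double bond, C6-C2 rises to a double bond, and C7-C6 drops to a single bond.

What is new in the organic product? The diene `[CH2:2]=[CH:6]/[CH:7]=[C:1](/C)c1ccc(Br)cc1` is an open chain that ends in the methylene C2, now bearing a double bond to C6. C1 bears the methyl and aryl groups beside its new double bond to C7, and it is no stereocentre any more. As drawn, the methyl group and C6 stand on opposite sides of C1-C7. C7 and C6 each keep their one hydrogen.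

Barriers from the reactant at its lowest located minimum, in electronic energy, in the gas phase, on geometries optimised at B3LYP-D3(BJ)/def2-SVP.

At B3LYP-D3(BJ)/def2-SVP this step's barrier is 17.9 kcal/mol, at B3LYP-D3(BJ)/def2-TZVP 21.5 kcal/mol: a move by +3.6 kcal/mol.

Eight of ten of the 477 steps of its class computed alike show a move between +3.7 kcal/mol and +6.3 kcal/mol, with a median of +5.2 kcal/mol: this step lies under the lower end of that span.

In eight of ten or more of these steps the class's median, added to the barrier at B3LYP-D3(BJ)/def2-SVP, gave the barrier at B3LYP-D3(BJ)/def2-TZVP to within 1.5 kcal/mol: on a next step of the class computed alike allow for that much.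

This step's own sum, 23.1 kcal/mol, misses its barrier at B3LYP-D3(BJ)/def2-TZVP by 1.6 kcal/mol: more than the allowance. With the geometries unchanged, a better level, ωB97M-V/def2-TZVP, gives this step a barrier of 31.9 kcal/mol.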